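Begin at the reactant end of the path, before any bond has started to change. You have the whole step in front of you, with labels on the reacting atoms: `C1CC1[C:3]1=[CH:8][C@@H:9]2CC[C@H:7]1[C:6]2=[O:5]>>[O+:5]#[C-:6].C1CC1[C:3]1=[CH:7]CC[CH:9]=[CH:8]1`. The step drawn here, read from left to right, is a cheletropic loss of carbon monoxide from a cyclic ketone to a diene.

What do you have on the left? One bicyclic ketone, `C1CC1[C:3]1=[CH:8][C@@H:9]2CC[C@H:7]1[C:6]2=[O:5]`. Start with its six-membered carbocycle and walk around it: C3, C8, C9, two methylene carbons, C7, and back to C3. C3 and C8 share a carbon-carbon double bond. C6, the carbonyl carbon, spans that ring as a one-atom bridge, bonded to C9 and to C7, and O5 is its oxygen.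

What sits on and next to the reacting atoms? C3 bears a cyclopropyl group, and that is the one substituent on the skeleton apart from O5. C8 carries a hydrogen, and so do C9 and C7, the two bridgeheads, both drawn with a defined configuration. Each bridgehead has a methylene neighbour, and those two methylene carbons are bonded to each other. C7 is bonded directly to C3, so the cyclopropyl group stands on the neighbour of one bridgehead. C9 has C8 as its neighbour, a carbon with hydrogen on it.

And on the right? Two molecules: carbon monoxide, `[C-]#[O+]`, and the diene `C1CC1[C:3]1=[CH:7]CC[CH:9]=[CH:8]1`.

Which bonds change? Two bonds break, C9-C6 and C7-C6, and both belong to the same carbon, C6. C6 leaves with O5, and C6-O5 ends as the triple bond drawn for carbon monoxide. What happens in the six-membered ring that stays behind? C9-C8 rises to a double bond. C3-C7 rises to a double bond. C8-C3 drops to a single bond. Walk around the ring of the diene: C7 is double-bonded to C3, C3 is single-bonded to C8, and C8 is double-bonded to C9. C9 and C7 stay linked through the two methylene carbons. C3 and C8 are the inner carbons of the diene, C7 and C9 its outer ones, and the cyclopropyl group remains on C3.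

How far from the ketone do the two breaking bonds stand when the path reaches its saddle point, and where does that place this step among the steps of its class?

At B3LYP-D3(BJ)/def2-SVP in the gas phase: electronic energies, counted from the minimum at the reactant end of the path; a bond's progress is the share made of its change in Wiberg bond order between the path's two ends. This step's barrier is 34.2 kcal/mol and its reaction energy +7.2 kcal/mol. At the saddle point C9-C6 measures 2.12 Å (bond order 0.39) and C7-C6 measures 2.07 Å (bond order 0.42). There the two breaking bonds have come 56% of their way on the mean; in its class, 333 steps computed alike, the median is 58% and eight of ten lie between 56% and 60%: this step lies at the lower edge of that span, within a point of its end. These steps split at their median reaction energy, +28.4 kcal/mol: the less uphill half has its saddle points at a median of 57%, the other half at 58%: within a point of each other: in this class the two halves do not part; this step is of the less uphill half. Over 87 classes computed alike the classes' saddle points lie at a median of 27% in the most downhill third of the classes, by their median reaction energies (-107.9 kcal/mol to -31.5 kcal/mol), of 39% in the middle third and of 51% in the third at the uphill end (-9.5 kcal/mol to +39.7 kcal/mol); this step's class, at +28.4 kcal/mol, stands in the last third; for related steps textbooks know this direction, the more downhill the earlier the saddle point, as the Hammond postulate. On a next step of this step's class allow for 2 points to either side of the class's median: eight of ten or more of its steps lie within that.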